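`CC(C)(C)[C@@H:1]1[CH2:8][N:6](C)[C:7]1=O`

C1-C7 and C8-N6 are the two bonds that break in the labelled reaction `CC(C)(C)[C@@H:1]1[CH2:8][N:6](C)[C:7]1=O>>C[N:6]=[C:7]=O.CC(C)(C)[CH:1]=[CH2:8]`. As drawn, from left to right, this step is a [2+2] cycloreversion of a beta-lactam to an alkene and an isocyanate. The reactant `CN1C[C@@H](C(C)(C)C)C1=O` holds a four-membered ring. With its labels it reads `CC(C)(C)[C@@H:1]1[CH2:8][N:6](C)[C:7]1=O`, and the ring runs from C1 to C8, from C8 to N6, from N6 to C7 and from C7 back to C1. C1 is a ring carbon that carries one hydrogen and a tert-butyl group, whose central carbon bears three methyl groups. C1 is also the one stereocentre of the reactant, drawn with a defined configuration. C8 is the methylene group of the ring, with two hydrogens and no other substituent. N6 carries a methyl group and is bonded to C8 and C7. C7 is the carbonyl carbon: it holds an oxygen outside the ring by a double bond and carries no hydrogen.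

Two bonds break, and they share no atom. C1-C7 breaks, which parts the carbon bearing the tert-butyl group from the carbonyl carbon. C8-N6 breaks, which parts the methylene carbon from the nitrogen bearing the methyl group. The other two ring bonds remain, and each changes as drawn: C1-C8 rises to a double bond, and N6-C7 rises to a double bond. One molecule thus gives two. The first product, `C[N:6]=[C:7]=O`, is methyl isocyanate: N6 keeps its methyl group, C7 keeps its oxygen, and the carbon-oxygen double bond stands on both sides of the reaction. The second product, `CC(C)(C)[CH:1]=[CH2:8]`, is the alkene: C1 keeps its hydrogen and its tert-butyl group, and C8 is now a methylene end with its two hydrogens. The stereocentre at C1 is gone in this product. The question that remains is where on the path between these two ends the saddle point lies.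

At B3LYP-D3(BJ)/def2-SVP in the gas phase: electronic energies, counted from the minimum at the reactant end of the path; a bond's progress is the share made of its change in Wiberg bond order between the path's two ends. The barrier comes to 59.6 kcal/mol, the reaction energy to +14.6 kcal/mol. The saddle point in numbers: C1-C7 1.77 Å (bond order 0.57) and C8-N6 2.31 Å (bond order 0.25). At the saddle point the two breaking bonds have come 57% of their way on the mean; its class, 34 steps computed alike, has a median of 66%, with eight of ten from 55% to 66%: this step lies inside that span. Cut in two at their median reaction energy, +13.8 kcal/mol, these steps part so: the less uphill half has its saddle points at a median of 62%, the other half at 66%: in this class the two halves do not part clearly; this step is of the more uphill half. From class to class: of the 87 classes computed alike, the third whose median reaction energies are the most downhill (-107.9 kcal/mol to -31.5 kcal/mol) has its classes' saddle points at a median of 27%, the middle third 39%, the third at the uphill end (-9.5 kcal/mol to +39.7 kcal/mol) 51%; this step's class, at +13.8 kcal/mol, is of the last third; for related steps textbooks know this direction, the more downhill the earlier the saddle point, as the Hammond postulate. Over the steps of this step's class the bond in C1-C7's place is the further along at the saddle point in 0 of every 100, the one in C8-N6's place in 94; in 6 the two are level or no call can be made; in this step C8-N6 is the further along.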